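Look at the step as drawn, with its atoms labelled: `Br[c:11]1c[c:5]([O:10][CH2:7][CH:9]=[CH2:2])[cH:6][cH:4][cH:8]1>>Br[C:11]1=C[C:5](=[O:10])[C@@H:6]([CH2:2][CH:9]=[CH2:7])[CH:4]=[CH:8]1`. What sits on the reacting atoms? You can start at the oxygen. O10 joins the ring carbon C5 to the methylene carbon C7. C7 is bonded to C9, which bears a hydrogen and is double-bonded to the terminal methylene carbon C2. That three-carbon chain is a plain allyl group, with no substituent on any of its carbons. Now turn to the ring. C5 has two ring neighbours: C6, which bears a hydrogen, and an unlabelled carbon, which bears a hydrogen too. And where is the bromine? It sits on C11, the ring carbon joined to that unlabelled carbon. You will find it meta to the ether oxygen and para to C6. Between C6 and C11 stand C4 and C8, each with a hydrogen.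

The step drawn here, read from left to right, is a Claisen-type [3,3]-sigmatropic rearrangement of an allyl vinyl or allyl aryl ether, sulfide or amine.

So what happens here, atom by atom? You begin with the ether `[CH2:2]=[CH:9][CH2:7][O:10][c:5]1[cH:6][cH:4][cH:8][c:11](Br)c1` and finish with the cyclohexadienone `[CH2:7]=[CH:9][CH2:2][C@H:6]1[CH:4]=[CH:8][C:11](Br)=C[C:5]1=[O:10]`. One new bond forms, C6-C2, and one bond breaks, O10-C7. The allyl group has changed its point of attachment: it was held through C7 on the oxygen, and it ends up held through C2 on the ring carbon C6. The double bonds shift as well. C5-O10 rises to a double bond, which makes C5 the ketone carbon. In the chain, C7-C9 rises to a double bond and C9-C2 drops to a single bond, leaving C7 as the new terminal methylene carbon. In the ring, C6-C5 drops to a single bond, and C6-C4 drops to a single bond. C4-C8 rises to a double bond, and C8-C11 drops to a single bond.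

What does the product ring look like, then? It is a six-membered ring that is no longer a benzene ring, with two carbon-carbon double bonds and the ketone. C6 keeps its hydrogen and now carries the allyl group as well, and it is drawn as a stereocentre. The bromine stays on C11, which is double-bonded to the unlabelled ring carbon. And what shape do the reacting atoms take at the saddle point? C6, C5, O10, C7, C9 and C2 form a ring of six atoms there, in a chair, and C6-C4, C4-C8 and C8-C11 lie outside it.

Counted from the minimum at the reactant end of the path, the energies are electronic, at B3LYP-D3(BJ)/def2-SVP in the gas phase; how far a bond has come is measured by the share made of its change in Wiberg bond order from end to end of the path. 34.1 kcal/mol is the barrier, +11.9 kcal/mol the reaction energy. The saddle point in numbers: C6-C2 2.20 Å (bond order 0.37) and O10-C7 2.13 Å (bond order 0.29). At the saddle point the two forming and breaking bonds have come 54% of their way on the mean; its class, 2,117 steps computed alike, has a median of 44%, with eight of ten from 37% to 54%: this step lies at the upper edge of that span, within a point of its end. These steps split at their median reaction energy, -16.3 kcal/mol: the more downhill half has its saddle points at a median of 41%, the other half at 46%: in this class the bonds have come less far at the saddle points of the more downhill steps; this step is of the less downhill half. Three classes, computed alike and ordered by their median reaction energies, each with that median and, behind it, the median of how far the bonds have come at its saddle points: an allylboration of an aldehyde, 67 steps: -36.4 kcal/mol, 38%; this step's class, 2,117 steps: -16.3 kcal/mol, 44%; a Nazarov cyclisation, 34 steps: -2.8 kcal/mol, 45%. A next step of this step's class has 10 points to allow for around the class's median: eight of ten or more of its steps keep within that; less far the more downhill that next step is.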